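Notes to self, groups at the reacting atoms, straight off the drawing: `C[B:5](C)[O:1][CH:9]=[CH2:7].C[C@H](Br)[CH:4]=[O:6]>>C[C@H](Br)[C@H:4]([CH2:7][CH:9]=[O:1])[O:6][B:5](C)C`.

As drawn, from left to right, this step is an aldol addition of a boron enolate to an aldehyde over a ring of six in which boron passes from the enolate's oxygen to the aldehyde's.

The enolate `[CH2:7]=[CH:9][O:1][B:5](C)C` has B5 carrying two methyl groups and bound to O1. O1 is bound to C9, and C9 has a double bond to C7, a bare methylene end. The aldehyde `C[C@H](Br)[CH:4]=[O:6]` has its carbon C4 double-bonded to O6, and right next to C4 stands a stereocentre bearing bromine and a methyl group. On the right there is one molecule, `C[B:5](C)[O:6][C@@H:4]([CH2:7][CH:9]=[O:1])[C@H](C)Br`. Two bonds are new there: C7-C4 joins the methylene end of the enolate to the old aldehyde carbon, and B5-O6 puts boron on the old aldehyde oxygen. One bond is gone: O1-B5. Three drawn bonds change their order: C9-O1 rises to a double bond, C7-C9 drops to a single bond, and O6-C4 drops to a single bond. C9 is the carbon of a new aldehyde group, with O1 as its oxygen. C4 is drawn as a stereocentre on the right, with a defined configuration, directly beside the bromine-bearing one.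

The class is one in which two molecules become one; everything here is at B3LYP-D3(BJ)/def2-SVP in the gas phase, the geometries and harmonic frequencies too; both reaction energies are taken between the separate, relaxed molecules of the two sides, the reactant side's energy being taken off the product side's; 298.15 K, every species an ideal gas at 1 atm; the entropy term means minus the temperature times the entropy of the product side less that of the reactant side, so lost entropy shows as a plus. In electronic energy the reaction energy is -29.8 kcal/mol, in free energy -13.5 kcal/mol: this step's correction comes to +16.3 kcal/mol. The entropy term alone comes to +13.6 kcal/mol: the product is one molecule where two moved and turned freely, and that motion is now vibration; beside the entropy term stands +2.7 kcal/mol of zero-point energy and thermal enthalpy. Whatever the class, over 30,148 computed steps in which two molecules become one, the largest with 28 non-hydrogen atoms, the corrections have +18.1 kcal/mol as their median, and four in five of them lie from +16.0 kcal/mol to +19.8 kcal/mol; without a class to go by, the rule by the count of molecules gives the estimate: the electronic reaction energy plus 18.1 kcal/mol, with a margin of 2.1 kcal/mol. That margin comes from the classes counted, most of them cycloadditions, and does not hold for every class: many steps that join two molecules add only about 15 kcal/mol. +16.3 kcal/mol is the median correction of 70 counted steps of this one class; four in five of them lie from +15.0 kcal/mol to +16.9 kcal/mol; this step's own correction lies inside that range. The class's own rule puts the reaction energy in free energy of a further step of the class at its electronic reaction energy plus 16.3 kcal/mol, margin 1.3 kcal/mol (how far that range reaches from its median: at least four in five of the counted steps stay within that margin); the two margins come from how far the corrections scatter; the error of the level itself is in neither. For this step the estimate by the count of molecules is -11.7 kcal/mol, the computed value -13.5 kcal/mol: 1.8 kcal/mol away, inside the count's margin of 2.1 kcal/mol. The class's rule on this step: -29.8 kcal/mol plus 16.3 kcal/mol gives -13.5 kcal/mol, which is the computed value to the tenth; the nearer estimate is the class's.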